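How high is the barrier of this step, and which number should I quote when someone asks for it?

Let us start with the structures, and then take the numbers one at a time. The reaction as drawn is `c1ccc(-[c:4]2o[cH:7][cH:5][cH:6]2)cc1.FC[CH:3]=[O:8]>>FC[C@@H:3]1[C@H:7]2O[C@:4](c3ccccc3)([CH:6]=[CH:5]2)[O:8]1`. One partner carries a phenyl group on a five-membered ring that contains one oxygen. The phenyl group sits on C4, next to the ring oxygen, and C7 stands on the other side of that oxygen and bears a hydrogen. The other partner is an aldehyde: C3 is its carbonyl carbon, O8 is its oxygen, and a fluoromethyl group sits on C3.

The step drawn here, read from left to right, is a hetero-Diels-Alder reaction of a diene with a heterodienophile.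

Two bonds form, C7-C3 and C4-O8. C3-O8 drops to a single bond, and C5-C6 rises to a double bond. The transition state is endo, and its reacting atoms form a ring of six atoms. How high does that saddle point stand? What kind of energy is the height given in, and from which zero is it counted?

We need one convention to begin with: unless the sentence names something else, read every energy as electronic energy at ωB97M-V/def2-TZVP on geometries from B3LYP-D3(BJ)/def2-SVP in the gas phase and every barrier as measured from the separated molecules. On that convention, the calculation gives a 19.6 kcal/mol barrier above the separated molecules, in electronic energy at ωB97M-V/def2-TZVP//B3LYP-D3(BJ)/def2-SVP in the gas phase.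

Now we walk through the kinds of energy for the same saddle point. The zero-point correction brings a 21.7 kcal/mol barrier above the separated molecules, in electronic energy with zero-point energy at ωB97M-V/def2-TZVP//B3LYP-D3(BJ)/def2-SVP in the gas phase. Enthalpy comes next, with a 20.7 kcal/mol barrier above the separated molecules, in enthalpy at ωB97M-V/def2-TZVP//B3LYP-D3(BJ)/def2-SVP in the gas phase. The enthalpy of activation is the enthalpy of the transition state minus the enthalpy of the starting point of the count. Free energy then appears as a 35.2 kcal/mol barrier above the separated molecules, in free energy (harmonic, 1 atm) at ωB97M-V/def2-TZVP//B3LYP-D3(BJ)/def2-SVP in the gas phase. A different treatment of the low modes gives a 35.7 kcal/mol barrier above the separated molecules, in free energy (low modes after Grimme, 1 atm) at ωB97M-V/def2-TZVP//B3LYP-D3(BJ)/def2-SVP in the gas phase. With the other standard state, the value is a 33.8 kcal/mol barrier above the separated molecules, in free energy (low modes after Grimme, 1 M) at ωB97M-V/def2-TZVP//B3LYP-D3(BJ)/def2-SVP in the gas phase.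

From where is the barrier counted? Up to now the zero has been the two separated molecules, but the partners also form a complex, and that minimum is a starting point of its own. Counted from there, the calculation arrives at a 23.6 kcal/mol barrier above the complex of the two partners, in electronic energy at ωB97M-V/def2-TZVP//B3LYP-D3(BJ)/def2-SVP in the gas phase. The same complex also serves as the zero for a 27.3 kcal/mol barrier above the complex of the two partners, in free energy (low modes after Grimme, 1 atm) at ωB97M-V/def2-TZVP//B3LYP-D3(BJ)/def2-SVP in the gas phase.

How far apart do the two zeros lie?

Counted from the complex of the two partners the barrier in electronic energy at B3LYP-D3(BJ)/def2-SVP in the gas phase is 5.9 kcal/mol higher than counted from the separated molecules. Keep basis-set superposition in mind: with a double-zeta basis, partners that sit close use each other's basis functions, so the complex and the saddle point both come out a few kcal/mol too low relative to the separated molecules.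

Where does the step lead? The step shows a reaction energy of 4.8 kcal/mol between the minima at the two ends of the path, in electronic energy at ωB97M-V/def2-TZVP//B3LYP-D3(BJ)/def2-SVP in the gas phase. The calculation also yields a reaction energy of 12.1 kcal/mol between the minima at the two ends of the path, in electronic energy at B3LYP-D3(BJ)/def2-SVP in the gas phase.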